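Two bonds have to be made in `[CH:7]#[N+:5][S-:9].CO[C@H](C)[CH:1]=[O:2]>>CO[C@H](C)[C@H:1]1[CH:7]=[N:5][S:9][O:2]1`, C7-C1 and S9-O2, and the list of bonds to be broken is empty as drawn. As drawn, from left to right, this step is a 1,3-dipolar cycloaddition of a nitrile sulfide to a carbonyl group. This way round is computed here as a rival to the other one; whether partners of these two kinds take it in an experiment is not said here.

Let us read the left side atom by atom. In `[CH:7]#[N+:5][S-:9]` the chain runs C7, N5, S9: C7 carries one hydrogen, N5 a formal plus charge and S9 a formal minus charge, and C7-N5 is drawn triple. In `CO[C@H](C)[CH:1]=[O:2]` C1 carries one hydrogen and is double-bonded to O2. Its other neighbour is a carbon bearing a methoxy group and a methyl group, with a stereo mark in the drawing.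

Now the right side. We see that `CO[C@H](C)[C@H:1]1[CH:7]=[N:5][S:9][O:2]1` holds a five-membered ring. Going round it we meet C1, C7, N5, S9 and O2, and so come back to C1. C7-N5 is drawn double there, C1-O2 drops to a single bond, and N5 and S9 carry no formal charges. The link between N5 and S9 is drawn single on both sides, and the carbon with the methoxy group stays outside the ring, attached to C1. C7 is joined to C1 and S9 to O2, so each end of the three-atom chain meets one end of the carbon-oxygen double bond.

Before any energy goes on the board, we fix our terms: unless something else is named, an energy here is an electronic energy at B3LYP-D3(BJ)/def2-SVP in the gas phase, and a barrier is counted from the complex of the two partners. For the bonds, by bond order is meant the Wiberg bond order in the IAO basis.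

The pairs to watch along the path are C7 with C1 and S9 with O2. 25% into the stretch of the path in which the bonds change, the electronic energy at B3LYP-D3(BJ)/def2-SVP in the gas phase stands at 13.2 kcal/mol above the complex of the two partners; C7-C1 is 2.23 Å long (bond order 0.18), S9-O2 is 2.66 Å long (0.12).

For the atoms C7, C1, S9 and O2, where does the transition state lie? The transition state lies at 42% of the stretch of the path in which the bonds change. How far have the changes at these four atoms, C7, C1, S9 and O2, come there? Judged by how far the bond changes have come at the transition state, 38% on average (under 40% early, over 60% late), the transition state is early; the per cent of the stretch says where it lies on the way, which is another measure. How high is the barrier on the way to C7-C1 and S9-O2? The calculation gives a barrier in electronic energy above the complex of the two partners at B3LYP-D3(BJ)/def2-SVP in the gas phase that comes to 16.7 kcal/mol. Beside it stands a barrier in electronic energy above the complex of the two partners at ωB97M-V/def2-TZVP//B3LYP-D3(BJ)/def2-SVP in the gas phase that comes to 19.3 kcal/mol. Along the path the bonds change in one stage.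

We turn again to C7-C1 and S9-O2, on the far side of the transition state. 97% into the stretch of the path in which the bonds change, the electronic energy at B3LYP-D3(BJ)/def2-SVP in the gas phase stands at 4.5 kcal/mol below the complex of the two partners; C7-C1 is 1.53 Å long (bond order 0.96), S9-O2 is 1.96 Å long (0.74). The point at 97% of that stretch is not the path's end: its energy stands 7.2 kcal/mol above the minimum at the product end of the path. For the step we have a reaction energy in electronic energy between the minima at the two ends of the path at B3LYP-D3(BJ)/def2-SVP in the gas phase that comes to -11.7 kcal/mol. With the geometries unchanged, a better level, ωB97M-V/def2-TZVP, gives this step a reaction energy of -24.2 kcal/mol.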